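Here are the bonds you have to make and break, named by their labels, in the reaction as drawn: `[CH2:7]=[S+:8][O-:4].CCC(=O)/[CH:1]=[CH:9]\C>>CCC(=O)[C@@H:1]1[O:4][S:8][CH2:7][C@@H:9]1C`. As drawn, from left to right, this step is a 1,3-dipolar cycloaddition of a sulfine (a thiocarbonyl oxide) to an alkene.

Which bonds are new on the product side? You need two, C7-C9 and O4-C1, and two bonds form. What is lost? The double bond C7-S8 drops to a single bond, and the double bond C9-C1 drops to a single bond; no atom leaves its partner. Now look at the molecules. On the left, the sulfine is a three-atom chain: C7 is a methylene end, S8 is the middle atom with a formal positive charge, and O4 is the far end with a formal negative charge. Its partner is an open-chain enone. C1 carries one hydrogen and the propanoyl group, C9 carries one hydrogen and a methyl group, and these two groups are drawn cis across the double bond. On the right stands one neutral molecule with a saturated ring of five atoms, running O4, S8, C7, C9, C1. What do you find at the new ring carbons? C1 keeps the propanoyl group, C9 keeps the methyl group, and each is now a stereocentre.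

Electronic energies in the gas phase are used throughout; the geometries come from B3LYP-D3(BJ)/def2-SVP and stay the same at both levels; by reaction energy is meant the difference between the separate, relaxed molecules of the two sides. For this step the calculation gives a reaction energy of -43.3 kcal/mol at B3LYP-D3(BJ)/def2-SVP and of -35.7 kcal/mol at ωB97M-V/def2-TZVP; that is a shift of +7.6 kcal/mol. Within the class, over 512 counted steps, the median shift is +8.1 kcal/mol, with eight of ten between +6.5 kcal/mol and +9.6 kcal/mol; among those counted, this step lies inside that span. For a further step in this class, its reaction energy at B3LYP-D3(BJ)/def2-SVP plus 8.1 kcal/mol stands for the one at ωB97M-V/def2-TZVP, give or take 1.6 kcal/mol, that span's farthest reach from its median; the margin tells how well the one level can stand in for the other in this class, not how accurate either is. For this step the rule yields -43.3 kcal/mol plus 8.1 kcal/mol, that is -35.2 kcal/mol; at ωB97M-V/def2-TZVP the calculation gives -35.7 kcal/mol, a gap of 0.5 kcal/mol, inside the margin.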